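`CO[C:7]1=[C:8]([N+](=O)[O-])[C@H:9]2CC[C@@H:2]1[C:4]2=[O:6]`

The bonds at issue are C9-C4 and C2-C4, both of which have to be broken in this reaction: `CO[C:7]1=[C:8]([N+](=O)[O-])[C@H:9]2CC[C@@H:2]1[C:4]2=[O:6]>>CO[C:7]1=[CH:2]CC[CH:9]=[C:8]1[N+](=O)[O-].[C-:4]#[O+:6]`.

The step drawn here, read from left to right, is a cheletropic loss of carbon monoxide from a cyclic ketone to a diene.

What is the reactant? It is a bridged bicyclic ketone: a six-membered carbocycle spanned across two opposite ring atoms by one carbonyl carbon.

Which atoms carry that bridge? C4 is the carbonyl carbon, double-bonded to O6, and its two ring neighbours are C9 and C2. Each of these bears one hydrogen, and two methylene groups link them on one side of the ring. On the other side, C9 is joined to C8, which carries the nitro group, and C2 is joined to C7, which carries the methoxy group. C7 and C8 share the ring's double bond.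

What stands on the product side? There are two molecules: a cyclic diene with six ring carbons, and carbon monoxide, with a formal negative charge on C4 and a formal positive charge on O6.

Which bonds are new? No new pair of atoms is bonded. C9-C8 rises to a double bond, and C7-C2 rises to a double bond. C8-C7 drops to a single bond. C4-O6 rises to a triple bond.

Only the level of the energy changes: the geometries are those of B3LYP-D3(BJ)/def2-SVP; the comparison is of electronic energies in the gas phase; by reaction energy is meant the difference between the separate, relaxed molecules of the two sides.

The reaction energy of this step is 5.4 kcal/mol at M06-2X/def2-TZVP, 7.6 kcal/mol at ωB97M-V/def2-TZVP: the reaction energy shifts by +2.2 kcal/mol.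

For this class (454 counted steps), the median shift is +1.8 kcal/mol and eight of ten fall between +1.0 kcal/mol and +2.6 kcal/mol; this step is among those counted and lies inside that span.

For a further step in this class, the class's rule gives its reaction energy at ωB97M-V/def2-TZVP as the one at M06-2X/def2-TZVP plus 1.8 kcal/mol, allowing 0.8 kcal/mol, that span's farthest reach from its median; such a margin covers the move from one level to the other and says nothing of the error left at the second.

This step by the rule: 5.4 kcal/mol plus 1.8 kcal/mol comes to 7.2 kcal/mol, against 7.6 kcal/mol at ωB97M-V/def2-TZVP; the difference, 0.4 kcal/mol, is inside the margin.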